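What could the forecaster see, and what not? It had the structures, the bonds that change, the level and the medium; it had no number of the calculation. Everything it said about energies and distances therefore came from reasoning alone, and each item has to be put to the test.

Start with the drawing, which anyone can check: `C[C:8](=O)[C@:4]1(C)[CH:2]=[CH:3][C:1](c2ccc(F)cc2)=[CH:5]1>>C[C:8](=O)[C@H:2]1[C:4](C)=[CH:5][C:1](c2ccc(F)cc2)=[CH:3]1`. As drawn, from left to right, this step is a [1,5]-sigmatropic shift of an acyl group around a cyclopentadiene ring. The ring has five carbons. C4 carries a methyl group and, through C8, the acetyl group, and C1 carries the para-fluorophenyl group. C2 is a ring neighbour of C4 and bears a hydrogen. C8-C4 breaks and C8-C2 forms. C4-C5 and C3-C1 each rise to a double bond, while C2-C3 and C1-C5 each drop to a single bond.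

The forecaster reasoned that C8 would reach the adjacent carbon through a compact bridged arrangement. It pictured C8 above the ring edge between C2 and C4, bound about equally to both carbons. The forecaster reasoned that the acyl group would migrate readily because its carbonyl carbon could accept electron density from the ring pi system. It expected the carbonyl oxygen to stabilise the partially bonded carbon. The forecaster argued that C4 would readily shed a substituent and become a trigonal diene carbon. It concluded that the step should be facile. A bridged geometry should be nearly symmetric, so the transition state was expected to be central. The forecaster expected the forming bond to be a little longer than the breaking bond. It guessed a value for the barrier and a length for each of the two partial bonds.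

What has to be known first? Is there one saddle point between the two ends, or several? The path runs in one stage, and the saddle point has a single imaginary frequency of 508i cm-1.

How long are the two bonds that change? The reactant starts with C8-C4 at 1.56 Å at the reactant end of the path. The optimised saddle point has C8-C4 at 1.94 Å at the transition state. The forecast of 2.15 Å for C8-C4 came out 0.21 Å too long. For the new bond, the path ends with C8-C2 at 1.54 Å at the product end of the path. At the saddle point the calculation has C8-C2 at 1.93 Å at the transition state. The forecast of 2.25 Å for C8-C2 came out 0.32 Å too long. C8-C2 at the transition state, 1.93 Å, and C8-C4, 1.94 Å, are about the same.

Lengths alone leave open how far the bonding has changed, and that needs a second measure. The bond orders are of Wiberg's kind, in the IAO basis and the charges are IAO charges, at B3LYP-D3(BJ)/def2-SVP. The two reacting bonds show a C8-C2 bond order of 0.41 at the transition state and a C8-C4 bond order of 0.41. C8-C2 has covered 42% of the way to its product bond order, and C8-C4 has covered 56% of the way to its product bond order. Do both bonds take part in the motion across the saddle point? C8-C2 makes up 51% of the stretching of the two forming and breaking bonds in the imaginary mode, and C8-C4 makes up 49% of the stretching of the two forming and breaking bonds in the imaginary mode. What of the ring? Two of its bonds stand at a C4-C5 bond order of 1.32 at the transition state and a C3-C1 bond order of 1.36. Two others stand at a C2-C3 bond order of 1.37 and a C1-C5 bond order of 1.39. On average the two forming and breaking bonds stand at 49% of their change in bond order. On the look of the saddle point, the blind forecast that the transition state would be central holds: the saddle point is central.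

What remains is the energy. Barriers are counted from the minimum at the reactant end of the path; unless something else is named they are given in electronic energy, in the gas phase, at ωB97M-V/def2-TZVP//B3LYP-D3(BJ)/def2-SVP. The step as a whole comes with a -2.4 kcal/mol reaction energy in electronic energy between the minima at the two ends of the path at ωB97M-V/def2-TZVP//B3LYP-D3(BJ)/def2-SVP in the gas phase. And how high is the climb? The calculation yields a barrier in electronic energy above the minimum at the reactant end of the path at ωB97M-V/def2-TZVP//B3LYP-D3(BJ)/def2-SVP in the gas phase that comes to 21.7 kcal/mol. The blind forecast of 18.0 kcal/mol for the barrier in electronic energy above the minimum at the reactant end of the path at ωB97M-V/def2-TZVP//B3LYP-D3(BJ)/def2-SVP in the gas phase came out 3.7 kcal/mol too low.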